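`N#C/[CH:6]=[CH:7]/[CH:3]=[CH2:8].O=C(C(F)(F)F)[CH:9]=[CH2:2]`

Look at the ring of atoms in which the bonds change: C8, C3, C7, C6, C2 and C9, six reacting atoms closed into a ring at the saddle point, which is endo with the diene s-cis. The diene is `N#C/[CH:6]=[CH:7]/[CH:3]=[CH2:8]`, with its cyano group on C6. Its partner is `O=C(C(F)(F)F)[CH:9]=[CH2:2]`, with the trifluoroacetyl group on C9. What has to happen? C8-C9 forms and C6-C2 forms. C8-C3, C7-C6 and C9-C2 each drop to a single bond, and C3-C7 rises to a double bond. You end with `N#C[C@@H:6]1[CH:7]=[CH:3][CH2:8][C@H:9](C(=O)C(F)(F)F)[CH2:2]1`, a cyclohexene carrying both groups.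

Now a word on how the energies are counted: barriers are counted from the separated molecules; unless something else is named they are given in electronic energy, in the gas phase, at B3LYP-D3(BJ)/def2-SVP. The saddle point and the minima on both sides were optimised at that level, and every other level is a single point on those geometries. So here is your question: how far does the barrier of this step differ when you name another level? And in which direction?

Take the shifts in turn, starting with the same name minus its added term. In electronic energy in the gas phase, the change from B3LYP-D3(BJ)/def2-SVP to B3LYP/def2-SVP//B3LYP-D3(BJ)/def2-SVP raises the barrier, counted from the separated molecules, by 10.9 kcal/mol. What of the next level? In electronic energy in the gas phase, the change from B3LYP-D3(BJ)/def2-SVP to M06-2X/6-31G(d)//B3LYP-D3(BJ)/def2-SVP raises the barrier, counted from the separated molecules, by 1.9 kcal/mol. Then come two levels that share a name and differ in basis set. In electronic energy in the gas phase, the change from B3LYP-D3(BJ)/def2-SVP to ωB97X-D/def2-SVP//B3LYP-D3(BJ)/def2-SVP raises the barrier, counted from the separated molecules, by 4.0 kcal/mol. In electronic energy in the gas phase, the change from B3LYP-D3(BJ)/def2-SVP to ωB97X-D/6-311+G(d,p)//B3LYP-D3(BJ)/def2-SVP raises the barrier, counted from the separated molecules, by 6.2 kcal/mol.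

How high, then, is the barrier itself at each? The geometry's own level has a barrier of 8.5 kcal/mol in electronic energy above the separated molecules at B3LYP-D3(BJ)/def2-SVP in the gas phase. Next you meet a barrier of 19.4 kcal/mol in electronic energy above the separated molecules at B3LYP/def2-SVP//B3LYP-D3(BJ)/def2-SVP in the gas phase. After that stands a barrier of 10.4 kcal/mol in electronic energy above the separated molecules at M06-2X/6-31G(d)//B3LYP-D3(BJ)/def2-SVP in the gas phase. The following single point yields a barrier of 12.5 kcal/mol in electronic energy above the separated molecules at ωB97X-D/def2-SVP//B3LYP-D3(BJ)/def2-SVP in the gas phase. The remaining entry in your notes is a barrier of 14.7 kcal/mol in electronic energy above the separated molecules at ωB97X-D/6-311+G(d,p)//B3LYP-D3(BJ)/def2-SVP in the gas phase.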